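The question is what barrier and what reaction energy each available level of theory assigns to the step `C=C/[CH:8]=[C:4](c1cccc([N+](=O)[O-])c1)\[CH:6]=[CH:7]/[CH3:9]>>C=C[CH2:8]/[C:4](c1cccc([N+](=O)[O-])c1)=[CH:6]\[CH:7]=[CH2:9]`, and how far each barrier lies from the value at the level of the geometry.

Start with the structures. In the reactant, C4 carries a phenyl ring with a nitro group meta to the chain, and C4 is double-bonded to C8. C8 carries a vinyl group. On the other side of C4 stands C6, double-bonded to C7, and C7 is joined to C9, the methyl carbon that holds H9. C6 and C7 carry hydrogen and no other group. The reacting atoms run C9, C7, C6, C4, C8 along a chain of five carbons, and the aryl ring stands on the carbon next to C8.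

In the product, the former H9 stands on C8, a methylene carbon between the vinyl group and C4. So H9-C9 breaks and H9-C8 forms. C4-C8 and C7-C6 each drop to a single bond, while C6-C4 and C9-C7 each rise to a double bond.

The step drawn here, read from left to right, is a [1,5]-sigmatropic hydrogen shift.

The saddle point and the minima on both sides were optimised at B3LYP-D3(BJ)/def2-SVP, and every other level here is a single point on those geometries. How high does the saddle point stand above the reactant at the level of the geometry? What separates the two sides in energy? And what do the single-point levels assign to this same saddle point?

Energies are given in electronic energy at B3LYP-D3(BJ)/def2-SVP in the gas phase, unless something else is named, and a barrier is counted from the reactant at its lowest located minimum. For the passage of H9 from C9 to C8, the calculation finds a barrier of 37.8 kcal/mol in electronic energy above the reactant at its lowest located minimum at B3LYP-D3(BJ)/def2-SVP in the gas phase. The two sides of the step are separated by a 5.4 kcal/mol reaction energy in electronic energy between the separate, relaxed molecules of the two sides at B3LYP-D3(BJ)/def2-SVP in the gas phase.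

Three single-point levels remain, and the first two taken here share a basis set. The first of them assigns the saddle point a barrier of 40.5 kcal/mol in electronic energy above the reactant at its lowest located minimum at M06-2X/6-311+G(d,p)//B3LYP-D3(BJ)/def2-SVP in the gas phase. For the two sides it has a 4.7 kcal/mol reaction energy in electronic energy between the separate, relaxed molecules of the two sides at M06-2X/6-311+G(d,p)//B3LYP-D3(BJ)/def2-SVP in the gas phase. In electronic energy in the gas phase, the change from B3LYP-D3(BJ)/def2-SVP to M06-2X/6-311+G(d,p)//B3LYP-D3(BJ)/def2-SVP raises the barrier, counted from the reactant at its lowest located minimum, by 2.7 kcal/mol.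

Which numbers come with the second level on that basis set? The saddle point now carries a barrier of 40.3 kcal/mol in electronic energy above the reactant at its lowest located minimum at ωB97X-D/6-311+G(d,p)//B3LYP-D3(BJ)/def2-SVP in the gas phase. Between the two sides lies a 4.5 kcal/mol reaction energy in electronic energy between the separate, relaxed molecules of the two sides at ωB97X-D/6-311+G(d,p)//B3LYP-D3(BJ)/def2-SVP in the gas phase. In electronic energy in the gas phase, the change from B3LYP-D3(BJ)/def2-SVP to ωB97X-D/6-311+G(d,p)//B3LYP-D3(BJ)/def2-SVP raises the barrier, counted from the reactant at its lowest located minimum, by 2.5 kcal/mol.

One level remains, on a different basis set. What does it assign? For the saddle point it has a barrier of 40.6 kcal/mol in electronic energy above the reactant at its lowest located minimum at ωB97M-V/def2-TZVP//B3LYP-D3(BJ)/def2-SVP in the gas phase. The two sides are separated by a 3.8 kcal/mol reaction energy in electronic energy between the separate, relaxed molecules of the two sides at ωB97M-V/def2-TZVP//B3LYP-D3(BJ)/def2-SVP in the gas phase. In electronic energy in the gas phase, the change from B3LYP-D3(BJ)/def2-SVP to ωB97M-V/def2-TZVP//B3LYP-D3(BJ)/def2-SVP raises the barrier, counted from the reactant at its lowest located minimum, by 2.8 kcal/mol.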